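In the step `CO[C:10]1=[CH:7][C@@H:2]2[O:1][C:6](=O)[C@H:5]1[C:9](C)=[C:4]2C>>CO[c:10]1[cH:7][cH:2][c:4](C)[c:9](C)[cH:5]1.O=[C:6]=[O:1]`, the bonds C5-C6 and C2-O1 have to break, and the drawing shows no bond that forms. C2 and C5 are the bridgeheads of the bicycle, joined by three bridges of two atoms each: O1 and C6, C7 and C10, C4 and C9. The methoxy group stands on C10, and C9 and C4 each carry a methyl group. C6 also bears a carbonyl oxygen, so the bridge that leaves goes off as carbon dioxide, and O1-C6 rises to a double bond. What remains is a six-membered carbon ring with the methoxy group and the two methyl groups on it. C5-C10, C5-C9, C7-C2 and C2-C4 gain double-bond character in that ring.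

The step drawn here, read from left to right, is a retro-Diels-Alder loss of carbon dioxide from the bicyclic adduct of a 2-pyrone and an alkyne.

How high is the saddle point between these two ends? And how far does that height depend on what is counted as energy, on the level of theory and on the medium?

Energies are given in electronic energy at ωB97M-V/def2-TZVP//B3LYP-D3(BJ)/def2-SVP in the gas phase, unless something else is named, and a barrier is counted from the reactant at its lowest located minimum. The calculation finds a barrier in electronic energy above the reactant at its lowest located minimum at ωB97M-V/def2-TZVP//B3LYP-D3(BJ)/def2-SVP in the gas phase that comes to 18.0 kcal/mol. Counting zero-point energy brings a barrier in electronic energy with zero-point energy above the reactant at its lowest located minimum at ωB97M-V/def2-TZVP//B3LYP-D3(BJ)/def2-SVP in the gas phase that comes to 16.3 kcal/mol. The step to enthalpy brings a barrier in enthalpy above the reactant at its lowest located minimum at ωB97M-V/def2-TZVP//B3LYP-D3(BJ)/def2-SVP in the gas phase that comes to 16.4 kcal/mol.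

Next comes the quantity that enters a rate expression, the height of the saddle point with all thermal terms counted. For this step the free-energy treatment arrives at a barrier in free energy (harmonic, 1 atm) above the reactant at its lowest located minimum at ωB97M-V/def2-TZVP//B3LYP-D3(BJ)/def2-SVP in the gas phase that comes to 16.0 kcal/mol. A change of standard state leads to a barrier in free energy (harmonic, 1 M) above the reactant at its lowest located minimum at ωB97M-V/def2-TZVP//B3LYP-D3(BJ)/def2-SVP in the gas phase that comes to 16.0 kcal/mol. The treatment of low modes brings a barrier in free energy (low modes after Grimme, 1 atm) above the reactant at its lowest located minimum at ωB97M-V/def2-TZVP//B3LYP-D3(BJ)/def2-SVP in the gas phase that comes to 16.0 kcal/mol, and the change of standard state on top of it brings a barrier in free energy (low modes after Grimme, 1 M) above the reactant at its lowest located minimum at ωB97M-V/def2-TZVP//B3LYP-D3(BJ)/def2-SVP in the gas phase that comes to 16.0 kcal/mol.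

On unchanged geometries, what does a change of functional and basis set do to the barrier? The barrier in electronic energy above the reactant at its lowest located minimum in the gas phase, always with the saddle point and the minima on both sides as optimised at B3LYP-D3(BJ)/def2-SVP, comes to 13.4 kcal/mol at B3LYP-D3(BJ)/def2-SVP, 12.5 kcal/mol at B3LYP-D3(BJ)/6-31G(d), 18.7 kcal/mol at ωB97X-D/def2-SVP, 16.8 kcal/mol at ωB97X-D/def2-TZVP and 18.0 kcal/mol at ωB97M-V/def2-TZVP. Taken one at a time, set against B3LYP-D3(BJ)/def2-SVP, B3LYP-D3(BJ)/6-31G(d)//B3LYP-D3(BJ)/def2-SVP moves the barrier, counted from the reactant at its lowest located minimum, by 0.9 kcal/mol, which counts as about the same, both in electronic energy in the gas phase. Next, set against B3LYP-D3(BJ)/def2-SVP, ωB97X-D/def2-SVP//B3LYP-D3(BJ)/def2-SVP raises the barrier, counted from the reactant at its lowest located minimum, by 5.3 kcal/mol, both in electronic energy in the gas phase, and set against B3LYP-D3(BJ)/def2-SVP, ωB97X-D/def2-TZVP//B3LYP-D3(BJ)/def2-SVP raises the barrier, counted from the reactant at its lowest located minimum, by 3.4 kcal/mol, both in electronic energy in the gas phase.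

What does a surrounding continuum do to the barrier? For the polar medium, going from the gas phase to a conductor-like polarizable continuum model of acetonitrile at B3LYP-D3(BJ)/def2-SVP, in electronic energy, lowers the barrier, counted from the reactant at its lowest located minimum, by 2.6 kcal/mol, and going from the gas phase to the SMD (solvation model based on density) continuum model of acetonitrile at B3LYP-D3(BJ)/def2-SVP, in electronic energy, lowers the barrier, counted from the reactant at its lowest located minimum, by 2.2 kcal/mol. For the second solvent, going from the gas phase to a conductor-like polarizable continuum model of toluene at B3LYP-D3(BJ)/def2-SVP, in electronic energy, lowers the barrier, counted from the reactant at its lowest located minimum, by 1.4 kcal/mol, and going from the gas phase to the SMD (solvation model based on density) continuum model of toluene at B3LYP-D3(BJ)/def2-SVP, in electronic energy, lowers the barrier, counted from the reactant at its lowest located minimum, by 1.1 kcal/mol.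

The step ends with a reaction energy of -42.5 kcal/mol in electronic energy between the minima at the two ends of the path at ωB97M-V/def2-TZVP//B3LYP-D3(BJ)/def2-SVP in the gas phase. The path also shows a reaction energy of -47.8 kcal/mol in electronic energy between the minima at the two ends of the path at B3LYP-D3(BJ)/def2-SVP in the gas phase.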